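`c1[c:8]([c:3]([cH:10]cc1NC(c1ccc([N+]([O-])=O)o1)=O)-[c:6]1[n:2]2[cH:5]cc(cc2n[cH:4]1)OC)[O:7]C`

The groups beside C6-C3 set the whole story here, and that bond ties the five-membered ring of a fused bicycle to a benzene ring carrying an amide. `c1[c:8]([c:3]([cH:10]cc1NC(c1ccc([N+]([O-])=O)o1)=O)-[c:6]1[n:2]2[cH:5]cc(cc2n[cH:4]1)OC)[O:7]C` Next to the axis, C4 bears a hydrogen, N2 belongs to a fused ring, C10 bears a hydrogen and C8 bears a methoxy group. The neural network potential OrbMol v2 produced the structures and energies. The motion to follow begins and ends in the same drawing, with C6-C3 as its hinge. What happens here is a turn about the bond between two aromatic rings, through the flat form. In the flat form N2 lines up with C10, and C4 with C8. A second flat form, N2 beside C8, was left out.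

Working from the drawing alone, the forecaster saw very unequal flanks on the bicycle side: H4 on C4 was splayed away by the exterior angles of the five-membered ring, while H5, on the ring carbon beyond N2, pointed back toward the aryl ring. The chosen flat form looked the kinder of the planar arrangements, as it paired the small partners, H5 with H10 and H4 with O7. The H5 to H10 contact was judged the main source of strain, though the five-membered geometry was thought to ease it. The H4 to O7 contact was taken as cheap and perhaps a little attractive, with a polarised hydrogen facing an oxygen acceptor, and the methyl group was placed in the benzene plane, pointing away from the bicycle. Regained conjugation between the electron-rich rings counted as a further discount, and the forecaster settled on a modest barrier, with the rings bending and the angles opening a little at the top. The minimum was pictured as clearly twisted, clear of H5 to H10 contact and of the methoxy group, with conjugation holding it back from perpendicular.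

Numbers mean gas-phase electronic energy, counted from the first minimum. The computation returns a barrier of 6.2 kcal/mol. The path was traced from a single initial conformer. The end lies at 0.0 kcal/mol against the start, which counts as level. Now follow the shape along the path. The twist of one ring against the other moves from about 45° through 0° at the transition state to about 45°, and the torsion N2-C6-C3-C8 measures 180° at the saddle. Where N2 passes C10, the nearest approach is H5···H10 at 1.66 Å. At the transition state, where C4 meets C8, H4···O7 is down to 2.13 Å. The frame around the turning bond comes next. C6-C3 keeps the value 1.47 Å from start to end, and the angle C6-C3-C8 keeps the value 121° from start to end. The potential imitates ωB97M-V in def2-TZVPD. Now set the forecast beside these results. The guess for the barrier, 4.0 kcal/mol, lay 2.2 kcal/mol too low. The guess of 50° for the twist at the start was about 5° too wide.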